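The forecaster reasoned that this step would be a cycloaddition closing a six-membered ring in one transition state. The structures allow the bookkeeping to be set out: partner A is `[CH2:8]=[CH:5][C:4](=[CH2:1])Br`, which bears C1, C4, C5 and C8, and partner B is `C[N:7](C)/[CH:2]=[CH:9]/C=O`, which bears C2, N7 and C9. In the labelled form the reaction is `Br[C:4]([CH:5]=[CH2:8])=[CH2:1].C[N:7](C)/[CH:2]=[CH:9]/C=O>>C[N:7](C)[C@@H:2]1[CH2:1][C:4](Br)=[CH:5][CH2:8][C@H:9]1C=O`. The bromine stands on C4, the dimethylamino group on C2 and the aldehyde group on C9. Two new bonds, C8-C9 and C1-C2, close the ring.

The forecaster argued that the amino nitrogen would push its lone pair through the double bond toward the aldehyde group. C9 was therefore expected to hold the excess of electron density, and C2 was expected to be the depleted carbon. To the forecaster the bromine would enrich C1 somewhat, so that C1 should be the more nucleophilic end of the four-carbon unit. The forecaster inferred that pairing C1 with C2 should bring that contact closer at the saddle point, while the contact between C8 and C9 was expected to stay longer. On the energy, the forecaster thought that the amino group would dampen what the aldehyde group does for the two-carbon partner, so the climb should exceed that of a plainly activated case. The forecaster judged that the bromine would add little help. With the forming bonds still long, the forecaster expected a saddle point at a central position along the path.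

Now to the optimised saddle point, which has six of the seven labelled atoms in a ring, in the endo arrangement with the aldehyde group s-cis to the reacting double bond beside it, and vibrates with a single imaginary frequency of 501i cm-1. The geometry of the contact remote from bromine comes to C8-C9 measuring 2.19 Å at the transition state. On this distance, the forecast of 2.45 Å for C8-C9 came out 0.26 Å too long. The contact at the amino-bearing carbon is found as C1-C2 measuring 2.21 Å. The forecast of 2.15 Å for C1-C2 came out 0.06 Å too short, which counts as a hit.

For the energies a convention is needed: barriers are counted from the separated molecules; unless something else is named they are given in electronic energy, in the gas phase, at ωB97M-V/def2-TZVP//B3LYP-D3(BJ)/def2-SVP. The spread among methods is worth stating in full: keeping the structures of the saddle point and of the minima on both sides as B3LYP-D3(BJ)/def2-SVP gave them, the barrier in electronic energy above the separated molecules in the gas phase is 20.1 kcal/mol at B3LYP-D3(BJ)/def2-SVP, 19.0 kcal/mol at B3LYP-D3(BJ)/6-31G(d), 24.1 kcal/mol at B3LYP-D3(BJ)/def2-TZVP, 27.3 kcal/mol at ωB97X-D/def2-TZVP and 26.1 kcal/mol at ωB97M-V/def2-TZVP. The value that serves as reference in this discussion is a 26.1 kcal/mol barrier in electronic energy above the separated molecules at ωB97M-V/def2-TZVP//B3LYP-D3(BJ)/def2-SVP in the gas phase. Set against that figure, the blind forecast of 24.0 kcal/mol for the barrier in electronic energy above the separated molecules at ωB97M-V/def2-TZVP//B3LYP-D3(BJ)/def2-SVP in the gas phase came out 2.1 kcal/mol too low.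

There remains the question of where on the path the saddle point lies. For this, bond orders are Wiberg bond orders in the IAO basis and charges are IAO charges, at B3LYP-D3(BJ)/def2-SVP. In the computed bond orders C8-C9 has covered 41% of the way to its product bond order at the transition state, and C1-C2 has covered 40% of the way to its product bond order. As to the position of the saddle point, the blind forecast that the transition state would be central holds: this is a central transition state.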